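`CC1=CCC(C)(C)C[C@H]2[C@H]1CC[C:2]2=[O:7].[MnH:6]<-1<-2(<-[C-]#[O+])(<-[C-]#[O+])<-[P:3](C)(C)CC[NH:4]2CC[P:8]1(C)C`

How high is the barrier when H6 leaves Mn6 for the carbonyl carbon C2? The step reads as follows. `CC1=CCC(C)(C)C[C@H]2[C@H]1CC[C:2]2=[O:7].[MnH:6]<-1<-2(<-[C-]#[O+])(<-[C-]#[O+])<-[P:3](C)(C)CC[NH:4]2CC[P:8]1(C)C>>CC1=CCC(C)(C)C[C@H]2[C@H]1CC[C@H:2]2[O-:7].[Mn+:6]<-1<-2(<-[C-]#[O+])(<-[P:8](C)(CC[NH:4]1CC[P:3]2(C)C)C)<-[C-]#[O+]`

The step is a hydride transfer from manganese to a carbonyl carbon, which gives an ion pair. The ketone is a cyclopentanone, with C2-O7 on that ring, fused to a second carbon ring that carries a gem-dimethyl group and a methyl-bearing alkene. The origin of the structures and energies is a neural network potential named OrbMol v2. The ligands on Mn6 at the start include two carbon monoxide ligands and an amine pincer with two dimethylphosphino arms. H6 sits on Mn6, and H4 sits on N4, the amine nitrogen of the pincer. An arrow in the drawing is a bond whose two electrons come from the ligand. The two drawn molecules make up one complex at the start. By the drawing, C2-H6 forms while Mn6-H6 breaks.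

The drawing leaves some matters open. Which spin state applies? The complex was treated as a singlet throughout. Does H4 travel along with H6? H4 stays on N4, and at the end it holds O7 in an ion pair, and its own move was not followed. Does H6 part from the metal entirely? At the end H6 still bridges to Mn6, a contact that is not drawn.

Which distances describe the shape along the way? No bond lengths are given for the start and the end, as too few were checked. C2-H6 is 1.59 Å at the saddle, and at the transition state Mn6-H6 comes to 1.70 Å. At the transition state O7···H4 stands at 1.80 Å, and N4-H4 reads 1.03 Å at the saddle. At the transition state O7-C2 is 1.25 Å, and Mn6-N4 is 2.15 Å in the transition state. At the transition state Mn6-P3 stands at 2.27 Å, and Mn6-P8 is 2.24 Å in the transition structure.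

OrbMol v2 aims to copy ωB97M-V/def2-TZVPD, and a small network trained at that level on similar steps corrected its electronic energies. How do the energies run across the first minimum, the transition state and the second minimum? The scale is gas-phase electronic energy, from the starting form. H6 crosses a 9.6 kcal/mol barrier. The start is one located arrangement of the partners, in one conformer, which need not be the lowest. The step ends 6.8 kcal/mol above its start, and H6 returns over a return barrier of 2.8 kcal/mol. One barrier of the step, forward or back, lies near the method's error. Zero-point energy is missing from the electronic energies, while a hydrogen moves in this step. Just this step of the cycle was computed.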